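Which groups sit on the reacting atoms of this step? The drawing answers: `[N-:3]=[N+:5]=[O:8].COC(=O)[C:7](OC(C)=O)=[CH2:4]>>COC(=O)[C@@:7]1(OC(C)=O)[N:3]=[N:5][O:8][CH2:4]1`. As drawn, from left to right, this step is a 1,3-dipolar cycloaddition of nitrous oxide to an alkene.

What lies at each end of the two reactants? Nitrous oxide is a chain of three atoms, N3, N5 and O8, with N5 in the middle. It carries a formal negative charge on N3 and a formal positive charge on N5. Its two ends, N3 and O8, are the atoms that take up the alkene. That alkene is unequally substituted. C4 is a methylene end with two hydrogens and no other group. C7 bears two groups: a methyl ester, attached through its carbonyl carbon, and an acetoxy group, attached through oxygen.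

What stands on the product side? One molecule, an uncharged ring of five atoms, in which C7 is linked to N3, N3 to N5, N5 to O8, O8 to C4, and C4 back to C7. C7 bears the ester and the acetoxy group and is drawn with a defined configuration.

Which bonds differ between the two sides? O8-C4 is a new bond, and N3-C7 is a new bond. C4-C7 drops to a single bond. O8-N5 drops to a single bond.

All energies are electronic energies in the gas phase; reaction energies are differences between the separate, relaxed molecules of the two sides; one set of geometries, optimised at B3LYP-D3(BJ)/def2-SVP, serves both levels. This step's reaction energy is -4.5 kcal/mol at B3LYP-D3(BJ)/def2-SVP and -0.3 kcal/mol at B3LYP-D3(BJ)/def2-TZVP; the shift is +4.2 kcal/mol. Over 152 counted steps of this class, the median shift is +4.0 kcal/mol and eight of ten fall between +3.4 kcal/mol and +4.7 kcal/mol; this step, one of those counted, lies inside that span. With a further step of this class in hand, add 4.0 kcal/mol to the value at B3LYP-D3(BJ)/def2-SVP, and the result estimates that step's reaction energy at B3LYP-D3(BJ)/def2-TZVP, with a margin of 0.7 kcal/mol, that span's farthest reach from its median; such a margin covers the move from one level to the other and says nothing of the error left at the second. Worked on this step, -4.5 kcal/mol plus 4.0 kcal/mol makes -0.5 kcal/mol; the value computed at B3LYP-D3(BJ)/def2-TZVP is -0.3 kcal/mol, a gap of 0.2 kcal/mol, inside the margin. With the geometries unchanged, a better level, ωB97M-V/def2-TZVP, gives this step a reaction energy of -9.6 kcal/mol.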